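The forecaster could see the drawn structures and the bonds that change; it could see no number of the calculation. The step as drawn is `[C:5](/[O:4][CH2:9][CH:2]=[CH2:1])(c1ccccc1)=[CH:6]\OC(c1ccc(cc1)C(=O)c1ccc([N+](=O)[O-])cc1)=O>>c1cc(C(=O)c2ccc(C(=O)O[C@H:6]([C:5](=[O:4])c3ccccc3)[CH2:1][CH:2]=[CH2:9])cc2)ccc1[N+](=O)[O-]`. In kind, the step is a Claisen rearrangement of an allyl enol ether.

On the left, O4 joins C5 to an allyl chain that runs through C9 and C2 to C1, with the double bond between C2 and C1. C5 carries a phenyl group and is double-bonded to C6, and C6 carries the ester oxygen. Further out on the ester side sit a diaryl ketone and a nitro group. Between the two drawings C1-C6 forms and C9-O4 breaks. O4-C5 and C2-C9 rise to double bonds, while C5-C6 and C1-C2 drop to single bonds.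

The forecaster reasoned that the phenyl group on C5 should stabilise the oxallyl-type character that develops as O4 departs. It expected this to lower the barrier and to loosen the transition state. The forecaster thought the ester oxygen on C6 would be a weak donor and also inductively withdrawing. It argued that this group would cost some enol ester conjugation and would also slightly weaken the enol double bond. The forecaster expected a small net lowering from it. The forecaster judged that the distant ketone and nitro portion should matter only slightly. It concluded that the barrier should sit somewhat below that of the unsubstituted parent. The forecaster expected a dissociative transition state, with C9-O4 clearly stretched and C1-C6 long.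

Both geometries and energies were taken from OrbMol v2, a neural network potential. Barriers start from the reactant-side minimum, as gas-phase electronic energy. For this step the calculation yields a barrier of 26.3 kcal/mol. The blind guess of 26.0 kcal/mol for the barrier was 0.3 kcal/mol too low. The energy balance of the step stands at a reaction energy of -22.4 kcal/mol from one end of the path to the other. The barrier comes from one initial conformer.

Next comes the bond that ties the allyl chain to O4. The reactant has C9-O4 measuring 1.44 Å at the path's reactant end. Against that stands C9-O4 measuring 1.85 Å at the saddle. The forecast of 1.98 Å for C9-O4 lay 0.13 Å too long.

The Wiberg bond orders were taken from GFN2-xTB. Around C5 the computation shows a C5-C6 bond order of 1.38 at the transition state and an O4-C5 bond order of 1.33. Around C2 there are a C2-C9 bond order of 1.35 and a C1-C2 bond order of 1.54. The bond to O4 comes with a C9-O4 bond order of 0.49, and the new bond comes with a C1-C6 bond order of 0.34.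

The last bond to look at is the new one between the two carbon ends. The product has C1-C6 at 1.53 Å in the path's last minimum. Beside that stands C1-C6 measuring 2.17 Å at the saddle point. The guess of 2.30 Å for C1-C6 lay 0.13 Å too long. The potential was trained to match ωB97M-V in def2-TZVPD. To match DFT on similar steps, the energy of the saddle point was lowered by three tenths of a kcal/mol.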